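Let us draw what we have. On the board stand `[N-:9]=[N+:4]=[O:2]` and `CC/[CH:7]=[CH:8]/C`. In the alkene, C7 carries an ethyl group and C8 carries a methyl group, and each of the two carbons also bears one hydrogen. The two groups sit on opposite sides of the double bond, as the trans drawing tells us. In the other molecule N4 sits in the middle, with N9 at one end and O2 at the other, and the formal charges stand on N9 and N4.

Each alkene carbon can take either end of that chain, and this gives us a fork with two orientations. Take path 2 as drawn: `[N-:9]=[N+:4]=[O:2].CC/[CH:7]=[CH:8]/C>>CC[C@H:7]1[O:2][N:4]=[N:9][C@@H:8]1C`. Here O2-C7 forms and N9-C8 forms. Oxygen lands on the ethyl-bearing carbon and nitrogen on the methyl-bearing carbon. Now path 1: `[N-:9]=[N+:4]=[O:2].CC/[CH:7]=[CH:8]/C>>CC[C@@H:7]1[N:9]=[N:4][O:2][C@H:8]1C`. The roles swap, and O2-C8 forms and N9-C7 forms. Two bonds form on each path. On either path C7-C8 drops to a single bond, O2-N4 drops to a single bond, and a five-membered ring closes.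

What should we look for, from the structures alone? The forecaster reasoned that ethyl against methyl would be the smallest contrast of substituents one could construct. It thought that the two groups would differ only marginally in size and in donating power. It reasoned that the ethyl group could rotate its terminal methyl away from the incoming partner. The forecaster expected that the two barriers would be about the same.

One convention for the energies: the level is ωB97M-V/def2-TZVP//B3LYP-D3(BJ)/def2-SVP in the gas phase, the energies are given in electronic energy and a barrier is counted from the separated molecules, unless something else is named. The blind forecast that the two barriers would come out about the same holds: the barrier in electronic energy above the separated molecules at ωB97M-V/def2-TZVP//B3LYP-D3(BJ)/def2-SVP in the gas phase on path 2, 28.2 kcal/mol, and that on path 1, 28.1 kcal/mol, are about the same.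

Now we follow each path to its saddle point, one path at a time. At both transition states the reacting atoms form a ring of five atoms. For the new bonds we need a yardstick: by bond order is meant the Wiberg bond order in the IAO basis, at B3LYP-D3(BJ)/def2-SVP. On path 2 the nitrogen end meets C8 and the oxygen end meets C7. The optimised structure shows lengths of 2.11 Å for O2-C7 and 2.02 Å for N9-C8 at the transition state of path 2. Here O2-C7 has made 34% of its change in bond order, and N9-C8 has made 44% of its change in bond order.

On path 1 the nitrogen end meets C7 and the oxygen end meets C8. This saddle point has lengths of 2.12 Å for O2-C8 and 2.02 Å for N9-C7 at the transition state of path 1. On this path O2-C8 has made 34% of its change in bond order, and N9-C7 has made 44% of its change in bond order.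

We set the two paths side by side. In the calculation, the barrier in electronic energy above the separated molecules at ωB97M-V/def2-TZVP//B3LYP-D3(BJ)/def2-SVP in the gas phase of path 1 and that of path 2 lie 0.1 kcal/mol apart, which counts as about the same, and path 1 and path 2 lie too close to name a winner. Where do the saddle points lie between the two ends of each path? The transition state is early in both paths.

We turn to the two rings at the far side of the fork, `CC[C@H]1ON=N[C@@H]1C` and `CC[C@@H]1N=NO[C@H]1C`. The reaction energy in electronic energy between the separate, relaxed molecules of the two sides at ωB97M-V/def2-TZVP//B3LYP-D3(BJ)/def2-SVP in the gas phase on path 2, -14.8 kcal/mol, and that on path 1, -14.5 kcal/mol, are about the same. One more comparison belongs on the board, from the geometry calculations themselves: the barrier in electronic energy above the separated molecules at B3LYP-D3(BJ)/def2-SVP in the gas phase on path 2, 22.8 kcal/mol, and that on path 1, 22.6 kcal/mol, are about the same.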